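Let us stand at the reactant end of the path, with the whole step drawn on the board: `CCOC(=O)C[N+:2]([B-:6](F)(F)[CH2:7][CH:1]=[CH2:9])=[CH2:8]>>CCOC(=O)C[N:2]([B:6](F)F)[CH2:8][CH2:9][CH:1]=[CH2:7]`.

As drawn, from left to right, this step is a transfer of the allyl group from boron to the imine carbon within the adduct of an allylborane with an imine, over a ring of six, giving an aminoborane.

We start with the left side and read it atom by atom. N2 has three neighbours: a single bond to the methylene that bears the ester group, a double bond to C8, and a single bond to B6. N2 has the formal positive charge and B6 the formal negative one. B6 holds two fluorines and, through C7, the allyl group. In that group C7 is joined to C1 by a single bond, and C1 is joined to C9 by a double bond.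

Now we walk round the reacting atoms with the chalk: C9, C1, C7, B6, N2, C8, and back to C9. That walk closes a ring of six.

On the right side, no formal charge stands anywhere. N2 has only single bonds, B6 keeps its two fluorines and has no carbon on it, and a chain runs from C8 through C9 and C1 to C7, with its double bond between C1 and C7. So C9-C8 forms and C7-B6 breaks. C1-C7 rises to a double bond, while C9-C1 and N2-C8 each drop to a single bond.

We fix our terms for the walk along the path: the setting, unless another is named: electronic energy, B3LYP-D3(BJ)/def2-SVP, the gas phase, with a barrier measured from the minimum at the reactant end of the path. Also, bond orders are Wiberg bond orders in the IAO basis.

We put one finger on C9 and C8, and another on C7 and B6, close to the reactant end. The point at 4% of the stretch of the path in which the bonds change has an electronic energy at B3LYP-D3(BJ)/def2-SVP in the gas phase of 1.0 kcal/mol above the minimum at the reactant end of the path, with 2.69 Å for C9-C8 (bond order 0.10), 1.67 Å for C7-B6 (0.80).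

How high does the path go? The climb comes out as a barrier of 4.5 kcal/mol in electronic energy above the minimum at the reactant end of the path at B3LYP-D3(BJ)/def2-SVP in the gas phase. Beside it stands a barrier of 7.4 kcal/mol in electronic energy above the minimum at the reactant end of the path at ωB97M-V/def2-TZVP//B3LYP-D3(BJ)/def2-SVP in the gas phase.

Where on the stretch does the transition state lie? 39% of the stretch of the path in which the bonds change lies before the transition state.

How far have the bond changes come there? Judged by how far the bond changes have come at the transition state, 34% on average (under 40% early, over 60% late), the transition state is early; the per cent of the stretch says where it lies on the way, which is another measure.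

The six reacting atoms at the transition state form a chair. The path has a single stage.

Our two fingers go back to C9-C8 and C7-B6, on the far side of the transition state. The point at 51% of the stretch of the path in which the bonds change has an electronic energy at B3LYP-D3(BJ)/def2-SVP in the gas phase of 2.6 kcal/mol above the minimum at the reactant end of the path, with 1.94 Å for C9-C8 (bond order 0.62), 1.89 Å for C7-B6 (0.48).

The path goes on beyond the point at 51% of that stretch: the energy there is still 28.2 kcal/mol above the minimum at the product end of the path.

The step as a whole has a reaction energy that comes to -25.6 kcal/mol in electronic energy between the minima at the two ends of the path at B3LYP-D3(BJ)/def2-SVP in the gas phase.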